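`Fc1cccc([C@@H:9]2[CH2:6][CH:4]=[N:7]2)c1`

C6-C9, C6-C4, N7-C9 and C4-N7 are the four bonds to keep your eye on, and you can read all of them off the reaction as drawn: `Fc1cccc([C@@H:9]2[CH2:6][CH:4]=[N:7]2)c1>>Fc1cccc(/[CH:9]=[N:7]\[CH:4]=[CH2:6])c1`. As drawn, from left to right, this step is a four-electron ring opening of a 1-azetine.

What are you looking at on the left? The reactant is a four-membered ring with one nitrogen and three carbons in it, and a fluorinated benzene ring hangs on it. Walk round the small ring with the labels. C9 is bonded to C6, C6 to C4, C4 to N7 through the one double bond of that ring, and N7 is bonded back to C9.

And on the right? The product is an open chain in which C9 is joined to N7, N7 to C4, and C4 to C6. You have a double bond at each end of that chain, between C9 and N7 and between C4 and C6, and a single bond in the middle, between N7 and C4.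

Now compare the two sides, bond by bond. Which link between atoms is gone? C6-C9 breaks. Does any new link appear? None does: each pair of atoms bonded on the right is already bonded on the left. What happens to the remaining three? C6-C4 rises to a double bond. N7-C9 rises to a double bond. C4-N7 drops to a single bond.

What sits on these four atoms? C9 carries one hydrogen and the aryl ring, attached directly, with the fluorine at the meta position of that ring. C6 is a methylene carbon with two hydrogens. C4 carries one hydrogen, and N7 carries no hydrogen and no group. The aryl ring is the one substituent on any of the four. You can see that the bond that breaks, C6-C9, has the aryl-bearing carbon at one end and the methylene carbon at the other.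

What about the stereocentre? C9 has four different neighbours on the left: hydrogen, the aryl ring, C6 and N7. On the right it has three, and the stereocentre is gone. No hydrogen moves: C9 and C4 each keep theirs, and C6 ends up as a methylene end of the chain.

Counted from the minimum at the reactant end of the path, the energies are electronic, at B3LYP-D3(BJ)/def2-SVP in the gas phase; how far a bond has come is measured by the share made of its change in Wiberg bond order from end to end of the path. 34.6 kcal/mol is the barrier, -7.1 kcal/mol the reaction energy. The saddle point in numbers: C6-C9 2.16 Å (bond order 0.53). 47%: so far the breaking bond has come at the saddle point; over 284 steps of the class, computed alike, the median is 46%, and the middle eight tenths run from 44% to 50%: this step lies inside that span. These steps split at their median reaction energy, -6.2 kcal/mol: the more downhill half has its saddle points at a median of 45%, the other half at 47%: in this class the bonds have come less far at the saddle points of the more downhill steps; this step is of the more downhill half. Three classes, computed alike and ordered by their median reaction energies, each with that median and, behind it, the median of how far the bonds have come at its saddle points: a 1,3-dipolar cycloaddition of a nitrile sulfide to an alkene, 410 steps: -33.6 kcal/mol, 27%; a 1,3-dipolar cycloaddition of an azimine to an alkene, 45 steps: -26.9 kcal/mol, 39%; this step's class, 284 steps: -6.2 kcal/mol, 46%. In this step's class the bonds have come within 4 points of the class's median in eight of ten or more of the steps: so much to allow for on a next step of the class; less far the more downhill that next step is. At the more reliable ωB97M-V/def2-TZVP the median reaction energy for the 1,3-dipolar cycloaddition of a nitrile sulfide to an alkene would be about -44 kcal/mol in place of -33.6 kcal/mol.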